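A: Here is the step: `c1cc(C(F)(F)F)cc(c1F)-c1nc(N(C2CCCCC2)[C:8](=[O:9])[O:1][C:5]([CH3:3])(C)C)sc1>>[CH2:3]=[C:5](C)C.C1CCCC(C1)N(c1nc(-c2c(ccc(C(F)(F)F)c2)F)cs1)[C:8](=[O:1])[OH:9]`. The forecaster reasoned that O9 reaches across to pull H3 off a methyl group and that C5-O1 breaks in the same act.

B: What class is that?

A: In kind, the step is a loss of isobutene from a tert-butyl carbamate.

B: How did it weigh the bonds that break?

A: It judged that the tertiary carbon C5 would carry positive charge well, so C5-O1 should run far ahead of the proton transfer. The forecaster pictured a tight ion pair of a tert-butyl cation and a carbamate anion. It thought the methyl group next to that cation would give up its proton more easily.

B: What lengths would that give?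

A: C5-O1 should be strongly stretched, and C3-H3 should be only moderately lengthened. The forecaster expected the proton to sit closer to C3 than to O9.

B: And the energy? What did it make of the ring on nitrogen?

A: The forecaster reasoned that in the gas phase there is neither an acid catalyst nor anything else to stabilise charge. Nitrogen donation would normally make the carbonyl oxygen more basic and help it take the proton. The forecaster argued that the thiazole ring and its fluorinated aryl group compete for the nitrogen lone pair. It thought this should lower that basicity slightly and make the departing carbamate a better anion. The forecaster judged the anion to matter more in a charge-separated transition state. It concluded that this should bring the barrier down a little.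

B: Did it allow for entropy?

A: The forecaster reasoned that the cyclic transition state freezes few rotors. It argued that the loosening of the breaking bond offsets that loss, so the free energy barrier should stay close to the enthalpy.

B: What do the numbers rest on?

A: The source of energies and structures is OrbMol v2, which is a neural network potential. The potential was built to copy ωB97M-V/def2-TZVPD. A small network trained on like steps at the potential's target DFT level corrected each electronic energy. The measure is gas-phase free energy (298 K, 1 atm, Grimme's treatment of low modes), from the reactant-side minimum.

B: How high is the step?

A: The calculation arrives at a 35.1 kcal/mol barrier. The blind guess of 36.0 kcal/mol for the barrier came out 0.9 kcal/mol too high. One initial conformer underlies the barrier.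

B: And the products against the reactant?

A: This step carries an energy of reaction of 9.8 kcal/mol from one end of the path to the other, with the products together as one complex.

B: Now the geometry. What about C5-O1?

A: The optimised structures have a C5-O1 distance of 1.47 Å at the start of the path and C5-O1 measuring 2.24 Å at the transition state. The forecast of 2.30 Å for C5-O1 was 0.06 Å too long.

B: Where does H3 stand relative to O9?

A: The computed structures show O9-H3 at 1.43 Å at the saddle and O9-H3 measuring 0.98 Å at the product end of the path.

B: And the bond orders at the transition state?

A: Wiberg bond orders are those of GFN2-xTB. The saddle point shows a bond order of 0.17 for C5-O1 in the transition state and a bond order of 0.26 for O9-H3. Around C8 there are a bond order of 1.35 for C8-O9 and a bond order of 1.46 for O1-C8. On C3 there are a bond order of 1.36 for C5-C3 and a bond order of 0.55 for C3-H3.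

B: And the length of C3-H3?

A: The calculation yields C3-H3 measuring 1.09 Å at the reactant end and C3-H3 measuring 1.24 Å in the transition structure. The guess of 1.27 Å for C3-H3 came out 0.03 Å too long. The correction enters the electronic energy only, and the thermal terms are the potential's own.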